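`C[Si:5](C)(C)[C@@H:6]1[CH:8]=[CH:1][CH:3]=[C:2]1F>>C[Si:5](C)(C)[C@H:8]1[CH:6]=[C:2](F)[CH:3]=[CH:1]1`

`CC(=O)[C:2]1=[CH:3][CH:1]=[CH:8][C@H:6]1[Si:5](C)(C)C>>CC(=O)[C:2]1=[CH:6][C@H:8]([Si:5](C)(C)C)[CH:1]=[CH:3]1`

The two reactions drawn here belong to one class: read from left to right, each is a [1,5]-sigmatropic shift of a silyl group around a cyclopentadiene ring.

The one change between the two structures is the group on C2: the fluoro member carries a fluorine atom there, the acetyl member an acetyl group, joined through its carbonyl carbon. Each reactant is a five-membered carbon ring with two double bonds and a trimethylsilyl group on its one saturated ring carbon. By the labels, that saturated carbon is C6, bonded to C8 and C2 in the ring. The drawn double bonds are C3-C2 and C8-C1, and C1-C3 is a single bond. In both members, Si5-C8 forms and Si5-C6 breaks, which takes the silicon from C6 to its ring neighbour C8. Around the ring, C8-C1 drops to a single bond, C3-C2 drops to a single bond, C6-C2 rises to a double bond and C1-C3 rises to a double bond. The changed group sits on C2, next to C6, the carbon that gives up the silicon; C2 has no bond to C8 and none to silicon. Each product is again a trimethylsilyl cyclopentadiene, with C8 now the saturated ring carbon and C6 standing between it and the group on C2.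

Each structure is the one optimised at B3LYP-D3(BJ)/def2-SVP, whatever the level of its energy; at 1.0 kcal/mol or less a gap counts as too close to call; either member's barrier starts from the reactant at its lowest located minimum; the numbers compared are electronic energies in the gas phase.

The fluoro member's barrier stands at 16.8 kcal/mol and the acetyl member's at 14.6 kcal/mol at B3LYP-D3(BJ)/def2-SVP; the gap is 2.2 kcal/mol, and the lower barrier is the acetyl member's.

At ωB97M-V/def2-TZVP, the fluoro member has a barrier of 15.0 kcal/mol and the acetyl member one of 12.1 kcal/mol; the gap is 2.9 kcal/mol, and the lower barrier is the acetyl member's.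

From B3LYP-D3(BJ)/def2-SVP to ωB97M-V/def2-TZVP the fluoro member's barrier moves by -1.8 kcal/mol and the acetyl member's by -2.5 kcal/mol; the gap, the acetyl member's barrier less the fluoro member's, goes from -2.2 kcal/mol to -2.9 kcal/mol: a move of 0.7 kcal/mol.

Among 132 counted pairs that 107 reactions of the class form, the median size of a barrier's move is 1.8 kcal/mol, that of a gap's move 0.6 kcal/mol; 1.0 kcal/mol or less holds for eight of ten gaps; of the 98 pairs whose gap is called at B3LYP-D3(BJ)/def2-SVP, the order is kept at ωB97M-V/def2-TZVP by 96, turned round by none and too close to call for 2; this pair is among those counted.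

Turning to a further pair of the class, the gap at B3LYP-D3(BJ)/def2-SVP carries over to ωB97M-V/def2-TZVP as it is, within 1.0 kcal/mol in eight cases of ten; against a gap's 0.6 kcal/mol, a barrier's own median move is 1.8 kcal/mol: twice as much or more; none of these numbers says how accurate either level is.

This pair's own move of the gap, 0.7 kcal/mol, lies within the 1.0 kcal/mol of eight in ten; the order of the two holds, with the acetyl member the lower at B3LYP-D3(BJ)/def2-SVP as at ωB97M-V/def2-TZVP.

How often such an estimate holds was counted on some computed cases of the class; for further cases it may hold less often.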